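`c1ccc([C:2]#[N+:7][S-:3])cc1.CC(C)[C:4]#[CH:8]`

Two bonds have to be made in this step, C2-C4 and S3-C8, and no pair of bonded atoms comes apart; the labels belong to the reaction `c1ccc([C:2]#[N+:7][S-:3])cc1.CC(C)[C:4]#[CH:8]>>CC(C)[c:4]1[c:2](-c2ccccc2)[n:7][s:3][cH:8]1`. The step drawn here, read from left to right, is a 1,3-dipolar cycloaddition of a nitrile sulfide to an alkyne. In the nitrile sulfide, `[S-:3][N+:7]#[C:2]c1ccccc1`, a phenyl group stands on C2, C2 is triply bonded to N7, and N7 is joined to S3; the drawing puts a formal positive charge on N7 and a formal negative charge on S3. The three atoms C2, N7 and S3 form an open chain, with C2 and S3 at its two ends. In the alkyne, `[CH:8]#[C:4]C(C)C`, C4 carries an isopropyl group and is triply bonded to C8, which bears the terminal hydrogen. Each end of the chain bonds to one carbon of the alkyne: C2 to C4, the carbon with the isopropyl group, and S3 to C8, the carbon with the hydrogen. In the drawn product, `CC(C)[c:4]1[cH:8][s:3][n:7][c:2]1-c1ccccc1`, the phenyl group and the isopropyl group stand on neighbouring ring carbons, while C8 keeps its hydrogen and is bonded to sulfur. The product has a five-membered ring of one sulfur, one nitrogen and three carbons. The formal charges of the nitrile sulfide are gone from it. The drawing leaves open how high the path climbs and where on it the transition state lies.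

What follows is electronic energy at B3LYP-D3(BJ)/def2-SVP in the gas phase, with each barrier counted from the complex of the two partners, wherever nothing else is named. The charges are IAO charges and the bond orders are of Wiberg's kind, in the IAO basis. The path runs in one stage. How high does the path climb? The calculation finds a barrier of 16.6 kcal/mol in electronic energy above the complex of the two partners at B3LYP-D3(BJ)/def2-SVP in the gas phase. Right beside it stands a barrier of 19.1 kcal/mol in electronic energy above the complex of the two partners at ωB97M-V/def2-TZVP//B3LYP-D3(BJ)/def2-SVP in the gas phase. Where does the transition state lie? At the transition state the two forming bonds stand, on average, at 20% of their change in bond order; under 40% counts as early and over 60% as late, so it is early; the per cent of the stretch measures something else, the place on the way. The pairs to watch along the path are C2 with C4 and S3 with C8. The point at 25% of the stretch of the path in which the bonds change has an electronic energy at B3LYP-D3(BJ)/def2-SVP in the gas phase of 16.6 kcal/mol above the complex of the two partners, with 2.34 Å for C2-C4 (bond order 0.23), 2.66 Å for S3-C8 (0.26). 25% of the stretch of the path in which the bonds change lies before the transition state. Then, at C2-C4 and S3-C8, the point at 75% of the stretch of the path in which the bonds change has an electronic energy at B3LYP-D3(BJ)/def2-SVP in the gas phase of 28.2 kcal/mol below the complex of the two partners, with 1.62 Å for C2-C4 (bond order 1.00), 2.19 Å for S3-C8 (0.92). At 75% of that stretch the path is not yet at its end: the energy there lies 40.7 kcal/mol above the minimum at the product end of the path. The step has a reaction energy of -68.9 kcal/mol in electronic energy between the minima at the two ends of the path at B3LYP-D3(BJ)/def2-SVP in the gas phase. This step's reaction energy is better taken from ωB97M-V/def2-TZVP, which on the same geometries gives -77.2 kcal/mol.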